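`CC[C@@:5]1(C2OCCO2)[CH2:7][C:6](=O)[O:2]1>>CC[C:5](C1OCCO1)=[CH2:7].O=[C:6]=[O:2]`

`CC[C@@:5]1(C2CC2)[CH2:7][C:6](=O)[O:2]1>>CC[C:5](C1CC1)=[CH2:7].O=[C:6]=[O:2]`

Each of the two reactions drawn here, read from left to right, is a loss of carbon dioxide from a beta-lactone ([2+2] cycloreversion to an alkene).

One swap separates the two reactants: the group on C5 is a 1,3-dioxolan-2-yl ring in the 1,3-dioxolan-2-yl member and a cyclopropyl ring in the cyclopropyl member. Note to self on the two groups: the first is a five-membered ring with two oxygens, joined through the carbon between them; the second is a three-membered ring of carbons. Each reactant contains a four-membered ring, a cyclic ester. Going round that ring in either member: C5 is bonded to O2, O2 to the carbonyl carbon C6, C6 to the methylene carbon C7, and C7 back to C5. C5 also carries an ethyl group. In both reactions C7-C6 breaks and C5-O2 breaks, while C7-C5 rises to a double bond and O2-C6 rises to a double bond. The varied group sits directly on C5, one end of the breaking C5-O2 bond. The products are carbon dioxide, built from C6, O2 and the carbonyl oxygen, and a terminal alkene, with C7 as its methylene end and C5 bearing the ethyl group and the varied group.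

A barrier means, for both members, the height above the reactant at its lowest located minimum; the barriers are given in electronic energy, in the gas phase; no structure is optimised anew for either level: the geometries are those of B3LYP-D3(BJ)/def2-SVP; a gap is called only where it is larger than 1.0 kcal/mol.

At B3LYP/def2-SVP, the 1,3-dioxolan-2-yl member has a barrier of 36.3 kcal/mol and the cyclopropyl member one of 31.9 kcal/mol; the cyclopropyl member's is the lower by 4.4 kcal/mol.

The 1,3-dioxolan-2-yl member comes to a barrier of 35.1 kcal/mol at B3LYP-D3(BJ)/def2-SVP, the cyclopropyl member to one of 31.4 kcal/mol, a gap of 3.7 kcal/mol with the cyclopropyl member as the lower.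

From B3LYP/def2-SVP to B3LYP-D3(BJ)/def2-SVP the 1,3-dioxolan-2-yl member's barrier moves by -1.2 kcal/mol and the cyclopropyl member's by -0.5 kcal/mol; with its sign, as the cyclopropyl member's barrier less the 1,3-dioxolan-2-yl member's, the gap reads -4.4 kcal/mol and then -3.7 kcal/mol: a move of 0.7 kcal/mol.

With 196 pairs of 106 reactions of this class counted, a single barrier moves by a median of 0.7 kcal/mol, the gap of a pair by a median of 0.2 kcal/mol, signs left aside; eight of ten gaps stay within 0.4 kcal/mol; 147 of the pairs have a gap that is called at B3LYP/def2-SVP: at B3LYP-D3(BJ)/def2-SVP the order is kept in 144 of these, turned round in none and too close to call in 3; the count takes in this pair too.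

Turning to a further pair of the class, the gap at B3LYP/def2-SVP carries over to B3LYP-D3(BJ)/def2-SVP as it is, within 0.4 kcal/mol in eight cases of ten; a barrier by itself moves by 0.7 kcal/mol in the median, at least twice as far as a gap (0.2 kcal/mol); the 0.4 kcal/mol comes from the spread of the gaps' moves and says nothing of the error of either level.

Worked on this pair: a move of 0.7 kcal/mol, beyond the allowance of 0.4 kcal/mol; the cyclopropyl member has the lower barrier at B3LYP/def2-SVP and at B3LYP-D3(BJ)/def2-SVP alike: the order holds.

How often such an estimate holds was counted on some computed cases of the class; for further cases it may hold less often.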